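The substituents can be read straight from the drawing: the diene `C=C(C)C(=C)C` carries a methyl group on each of its two inner carbons, and the thiocarbonyl compound `CCC(C)=S` carries a methyl and an ethyl group on its thiocarbonyl carbon. The step is drawn as `C[C:1](=[CH2:4])[C:2](C)=[CH2:3].CC[C:5](C)=[S:7]>>CC[C@:5]1(C)[CH2:4][C:1](C)=[C:2](C)[CH2:3][S:7]1`. The step drawn here, read from left to right, is a hetero-Diels-Alder reaction of a diene with a thiocarbonyl compound.

The diene is an open chain of four carbons, C4, C1, C2 and C3, with the double bonds C4-C1 and C2-C3 at its two ends; C3 and C4 are methylene ends, and the methyl-bearing atoms C1 and C2 stand between them. In the second molecule, the double bond C5-S7 joins the substituted carbon to sulfur. The product `CC[C@:5]1(C)[CH2:4][C:1](C)=[C:2](C)[CH2:3][S:7]1` is a single molecule, a six-membered ring of five carbons and one sulfur. Two bonds form: C4-C5 joins one methylene end to the thiocarbonyl carbon, and C3-S7 joins the other methylene end to sulfur. No pair of atoms loses its connection outright; what is gone is the double bond at three positions. C4-C1 drops to a single bond. C2-C3 drops to a single bond. C5-S7 drops to a single bond and is now part of the ring. C1-C2 rises to a double bond. C5 is a stereocentre in the product, and the drawing gives it one configuration.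

The level is B3LYP-D3(BJ)/def2-SVP in the gas phase, for geometries and harmonic frequencies too; the class is one in which two molecules become one; for both reaction energies the reactant side's energy is taken off the product side's: a difference between the separate, relaxed molecules of the two sides. This step's reaction energy is -36.5 kcal/mol in electronic energy and -32.7 kcal/mol with zero-point energy: a correction of +3.8 kcal/mol. Zero-point energy is what vibrations hold even at absolute zero, and the correction is its change from the reactant side to the product side; where two molecules join, part of their translation and rotation turns into new vibrations, which add to the product side's zero-point energy. For the 30,156 computed steps of whatever class in which two molecules become one, the largest with 28 non-hydrogen atoms, the middle one of the corrections is +4.5 kcal/mol; four in five stay between +3.4 kcal/mol and +5.6 kcal/mol; for a similar step of a class not counted here the rule by the count of molecules says: add 4.5 kcal/mol to its electronic reaction energy; margin 1.1 kcal/mol. That margin comes from the classes counted, most of them cycloadditions, and holds less often outside them. Narrowed to this class (160 counted steps) the median correction is +3.9 kcal/mol and four in five fall between +3.1 kcal/mol and +4.7 kcal/mol; this step's own correction lies inside that range. For a further step of the class: add 3.9 kcal/mol to its electronic reaction energy to obtain the one with zero-point energy; margin 0.8 kcal/mol (how far that range reaches from its median: at least four in five of the counted steps stay within that margin); such a margin covers the correction alone and says nothing of how accurate either reaction energy is. For this step the estimate by the count of molecules is -32.0 kcal/mol, the computed value -32.7 kcal/mol: 0.7 kcal/mol away, inside the count's margin of 1.1 kcal/mol. By the class's median, -36.5 kcal/mol plus 3.9 kcal/mol, the estimate for this step is -32.6 kcal/mol: a gap of 0.1 kcal/mol to the computed -32.7 kcal/mol, inside the class's margin of 0.8 kcal/mol; of the two the class's rule lands nearer.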